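Before any calculation, a forecaster could see the structures and the bonds that change, but could see no number. The reaction as drawn is `c1(cc(Cn2c3cc[c:5]([cH:8][c:9]3c(c(C(=O)NCCOC)c2)=O)[N+](=O)[O-])ccc1)F.[CH3:2]>>C(NCCOC)(C1C(=O)[C:9]2[C@@H:8]([C:5](=CC=C2N(Cc2cc(ccc2)F)C=1)[N+](=O)[O-])[CH3:2])=O`. As drawn, the step is an attack of a small carbon radical at a ring carbon of a six-membered aromatic ring. The six-membered ring under attack carries the nitro group on C5, and C9 is bonded to the carbon of the ring ketone. C8 lies between these two atoms and bears one hydrogen. The bond C8-C2 forms between this ring carbon and the methyl carbon. In the drawn product, C8-C9 and C5-C8 each drop to a single bond, and C9 carries the unpaired electron.

The forecaster reasoned that the nitro group and the ketone should both withdraw electron density from the ring. It thought that the methyl radical would be mildly nucleophilic, so charge transfer to the ring should stabilise the transition state. The developing spin at C9 was expected to be well placed and strongly delocalised. The forecaster expected almost no penalty from the hydrogen on C8, and the nitro group should hinder the radical only slightly. These effects should lower the barrier. The forecaster judged that a barrier counted from the separated partners should stay positive. It concluded that the addition should be clearly exothermic and the transition state early. It expected the forming bond to be long, and the activated ring should stretch it somewhat further.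

Both energies and geometries come from OrbMol v2, which is a neural network potential. Barriers start from the isolated molecules, in gas-phase electronic energy.

The ring bonds around C8 are the next question. The calculation shows C8-C9 measuring 1.40 Å at the path's start and C5-C8 at 1.37 Å at the start of the path. The corresponding pair is C8-C9 at 1.42 Å in the transition structure and C5-C8 at 1.39 Å in the transition structure. The third pair is C8-C9 at 1.50 Å at the path's product end and C5-C8 at 1.48 Å at the product end.

The energies of the step come next. The addition has a reaction energy that comes to -23.1 kcal/mol between the separate, relaxed molecules of the two sides. For its height the computed surface shows a barrier of 3.4 kcal/mol; the blind guess of 6.0 kcal/mol for the barrier ended up 2.6 kcal/mol too high. The path was followed from one initial conformer.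

One length remains, that of the forming bond. The optimised structures have C8-C2 measuring 1.55 Å at the end of the path, against C8-C2 at 2.24 Å in the transition state. The forecast of 2.33 Å for C8-C2 turned out 0.09 Å too long. The potential aims to copy ωB97M-V with def2-TZVPD. The energy of the separated reactants was raised by four tenths of a kcal/mol, to match DFT on steps of this kind.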